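Drawn as `[CH:3]#[N+:2][NH-:7].C[C:1]#[C:5]C=O>>C[c:1]1[nH:7][n:2][cH:3][c:5]1C=O`, the step has two bonds to make, C3-C5 and N7-C1, and two triple bonds, C3-N2 and C5-C1, that each drop to a double bond. As drawn, from left to right, this step is a 1,3-dipolar cycloaddition of a nitrile imine to an alkyne. In `[CH:3]#[N+:2][NH-:7]`, C3 carries one hydrogen and the triple bond to N2, which bears the positive formal charge, and N7, bonded to N2, bears the negative formal charge and one hydrogen. In `C[C:1]#[C:5]C=O`, the triple bond joins C1, which bears a methyl group, to C5, which bears the aldehyde group. The product `C[c:1]1[nH:7][n:2][cH:3][c:5]1C=O` is a neutral five-membered ring with two adjacent nitrogens, in which C1 now bears the methyl group and N7, and C5 bears the aldehyde group and C3. Electronic energies in the gas phase, barriers from the separated molecules; both levels on geometries from B3LYP-D3(BJ)/def2-SVP. This step's barrier is 4.0 kcal/mol at B3LYP-D3(BJ)/def2-SVP and 5.9 kcal/mol at B3LYP-D3(BJ)/def2-TZVP: it moves by +1.9 kcal/mol. Among the 112 steps of its class computed alike the median move is +2.5 kcal/mol; between +2.0 kcal/mol and +3.6 kcal/mol lie eight of ten: this step lies under the lower end of that span. The barrier at B3LYP-D3(BJ)/def2-TZVP of a next step computed alike is estimated by its barrier at B3LYP-D3(BJ)/def2-SVP with the class's median added, give or take 1.1 kcal/mol: it held in eight of ten or more of these steps. This step's own barriers, 4.0 kcal/mol at B3LYP-D3(BJ)/def2-SVP and 5.9 kcal/mol at B3LYP-D3(BJ)/def2-TZVP, differ by 1.9 kcal/mol; the sum with the median, 6.5 kcal/mol, is 0.6 kcal/mol off, within the allowance; that allowance is the span's longer side from the median: a step can lie beyond the end nearer the median and within the allowance. The 112 steps counted include this step.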